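Let us start with what is drawn on the board: `[CH2:1]=[S+:4][O-:6].CC(C)(C)C(=O)[CH:3]=[CH2:8]>>CC(C)(C)C(=O)[C@H:3]1[CH2:1][S:4][O:6][CH2:8]1`. In `[CH2:1]=[S+:4][O-:6]`, C1 is a bare methylene end bonded to S4, which carries the positive charge, and O6 on S4 carries the negative charge. In `[CH2:8]=[CH:3]C(=O)C(C)(C)C`, C3 bears the carbonyl group with its tert-butyl group, and C8 is a bare methylene end. C1-C3 and O6-C8 are the new bonds, C1-S4 drops to a single bond, and C3-C8 drops to a single bond. A ring of five atoms closes, with S4 and O6 side by side in it.

The step drawn here, read from left to right, is a 1,3-dipolar cycloaddition of a sulfine (a thiocarbonyl oxide) to an alkene.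

The saddle point we are looking at is the endo one. How high does it lie? And once we quote a height, which height have we quoted?

Energies are given in electronic energy at ωB97M-V/def2-TZVP//B3LYP-D3(BJ)/def2-SVP in the gas phase, unless something else is named, and a barrier is counted from the separated molecules. On that footing, the calculation gives a barrier of 15.7 kcal/mol in electronic energy above the separated molecules at ωB97M-V/def2-TZVP//B3LYP-D3(BJ)/def2-SVP in the gas phase.

Now we go through the kinds of energy. Zero-point energy is the vibrational energy that a molecule keeps even at absolute zero. Including it brings us to a barrier of 17.5 kcal/mol in electronic energy with zero-point energy above the separated molecules at ωB97M-V/def2-TZVP//B3LYP-D3(BJ)/def2-SVP in the gas phase. Enthalpy is the next kind, and here we have a barrier of 16.6 kcal/mol in enthalpy above the separated molecules at ωB97M-V/def2-TZVP//B3LYP-D3(BJ)/def2-SVP in the gas phase. Moving on to free energy, we arrive at a barrier of 30.4 kcal/mol in free energy (harmonic, 1 atm) above the separated molecules at ωB97M-V/def2-TZVP//B3LYP-D3(BJ)/def2-SVP in the gas phase. Treating the low modes differently, we reach a barrier of 30.8 kcal/mol in free energy (low modes after Grimme, 1 atm) above the separated molecules at ωB97M-V/def2-TZVP//B3LYP-D3(BJ)/def2-SVP in the gas phase. The standard state comes next, and the harmonic treatment has a barrier of 28.6 kcal/mol in free energy (harmonic, 1 M) above the separated molecules at ωB97M-V/def2-TZVP//B3LYP-D3(BJ)/def2-SVP in the gas phase. Returning to the Grimme treatment of the low modes, we find a barrier of 28.9 kcal/mol in free energy (low modes after Grimme, 1 M) above the separated molecules at ωB97M-V/def2-TZVP//B3LYP-D3(BJ)/def2-SVP in the gas phase.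

What happens when we change the method? Keeping the structures of the saddle point and of the minima on both sides as B3LYP-D3(BJ)/def2-SVP gave them, the barrier in electronic energy above the separated molecules in the gas phase is 4.6 kcal/mol at B3LYP-D3(BJ)/def2-SVP, 13.5 kcal/mol at B3LYP/6-31G(d), 5.0 kcal/mol at B3LYP-D3(BJ)/6-31G(d), 10.0 kcal/mol at ωB97X-D/def2-SVP and 15.7 kcal/mol at ωB97M-V/def2-TZVP. Taking the shifts in turn, in electronic energy in the gas phase, the change from B3LYP-D3(BJ)/def2-SVP to B3LYP/6-31G(d)//B3LYP-D3(BJ)/def2-SVP raises the barrier, counted from the separated molecules, by 8.8 kcal/mol. Next, in electronic energy in the gas phase, the change from B3LYP-D3(BJ)/def2-SVP to B3LYP-D3(BJ)/6-31G(d)//B3LYP-D3(BJ)/def2-SVP moves the barrier, counted from the separated molecules, by 0.4 kcal/mol, which counts as about the same. Then, in electronic energy in the gas phase, the change from B3LYP-D3(BJ)/def2-SVP to ωB97X-D/def2-SVP//B3LYP-D3(BJ)/def2-SVP raises the barrier, counted from the separated molecules, by 5.4 kcal/mol.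

Last come the solvent shifts. Going from the gas phase to a conductor-like polarizable continuum model of acetonitrile at B3LYP-D3(BJ)/def2-SVP, in electronic energy, raises the barrier, counted from the separated molecules, by 2.0 kcal/mol, and going from the gas phase to the SMD (solvation model based on density) continuum model of acetonitrile at B3LYP-D3(BJ)/def2-SVP, in electronic energy, moves the barrier, counted from the separated molecules, by 0.8 kcal/mol, which counts as about the same. In the other solvent, going from the gas phase to a conductor-like polarizable continuum model of toluene at B3LYP-D3(BJ)/def2-SVP, in electronic energy, raises the barrier, counted from the separated molecules, by 1.1 kcal/mol, and going from the gas phase to the SMD (solvation model based on density) continuum model of toluene at B3LYP-D3(BJ)/def2-SVP, in electronic energy, moves the barrier, counted from the separated molecules, by 0.5 kcal/mol, which counts as about the same.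

Where does the step lead?

The step shows a reaction energy in electronic energy between the minima at the two ends of the path at ωB97M-V/def2-TZVP//B3LYP-D3(BJ)/def2-SVP in the gas phase that comes to -30.6 kcal/mol.

It also shows a reaction energy in electronic energy between the minima at the two ends of the path at B3LYP-D3(BJ)/def2-SVP in the gas phase that comes to -36.6 kcal/mol.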